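Start with the groups on the reacting atoms, as drawn in `C[C:5](O/[N:9]=[C:6](/C)N)=[CH2:8]>>C[C@:5]12O[N:9]1[C@@:6](C)(N)[CH2:8]2`. C5 carries a methyl group and an oxygen and is double-bonded to C8, a terminal methylene with two hydrogens. That same oxygen is bonded to N9, and N9 is double-bonded to C6, which carries a methyl group and an amino group.

The steps of one class all share one pattern of changing bonds between the same elements; in this step a carbon-carbon bond forms, a carbon-nitrogen bond forms, a carbon-carbon double bond becomes a single bond and a carbon-nitrogen double bond becomes a single bond; the members are steps that start from one molecule, taken from a public data set and computed anew. In the steps of one class the same bonds change and the same ones share an atom; the members have at most 9 non-hydrogen atoms.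

Taken whole, the reactant is an open chain with no ring, an amidoxime whose oxygen bears an isopropenyl group. Reactant and product are isomers, and both are neutral, with no formal charges. Two bonds form: C6-C8 joins the methylene carbon to the carbon bearing the methyl and amino groups, and C5-N9 joins the two atoms flanking the oxygen. C5-C8 drops to a single bond, and C6-N9 drops to a single bond. The product `C[C@:6]1(N)[CH2:8][C@@:5]2(C)O[N:9]12` is bicyclic: the new C5-N9 bond is shared by a three-membered ring of C5, the oxygen and N9 and a four-membered ring of C5, N9, C6 and C8. Each of C5 and C6 is now a carbon with four single bonds, C8 is a ring methylene between the two, and N9 is a nitrogen bonded to three ring neighbours: the oxygen, C5 and C6.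

Both barriers are electronic energies in the gas phase, counted from the minimum at the reactant end of the path, on geometries from B3LYP-D3(BJ)/def2-SVP. -2.0 kcal/mol: by so much this step's barrier moves from M06-2X/def2-TZVP, 75.2 kcal/mol, to ωB97M-V/def2-TZVP, 73.2 kcal/mol. Over 91 steps of the class, computed alike, that change has a median of -1.3 kcal/mol; its middle eight tenths run from -2.8 kcal/mol to +0.5 kcal/mol: this step lies inside that span. Here the allowance outweighs the class's median move, -1.3 kcal/mol; for a next step computed alike expect the barrier at ωB97M-V/def2-TZVP within 1.8 kcal/mol of its barrier at M06-2X/def2-TZVP plus the class's median: the sum lay that near in eight of ten or more of the steps counted. Left as it stands, this step's 75.2 kcal/mol at M06-2X/def2-TZVP lies 2.0 kcal/mol from its barrier at ωB97M-V/def2-TZVP; with the median added the sum reads 73.9 kcal/mol and misses by 0.7 kcal/mol: within the allowance. The 91 steps counted include this step.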